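In the reaction `CCOc1ccc(-[c:7]2[n:4][n:9][n:8](C)[n:5]2)o1>>CCOc1ccc([C:7]#[N+:5][N-:8]C)o1.[N:4]#[N:9]`, two groups sit on the tetrazole ring of the reactant: a methyl group on N8 and a furan ring on C7. That furan ring bears an ethoxy group on its other carbon next to the ring oxygen, and its two remaining carbons carry hydrogen. The tetrazole is a five-membered ring of one carbon and four nitrogens. Around it the atoms run C7, N4, N9, N8, N5 and back to C7, so N4 and N5 are the two neighbours of C7, while N9 and N5 are the two neighbours of N8. N4, N9 and N5 carry no substituent.

As drawn, from left to right, this step is a loss of dinitrogen from a 2,5-disubstituted tetrazole to a nitrile imine.

Two bonds break in this step, C7-N4 and N8-N9, and both lie in the tetrazole ring. As drawn, each has one end that bears a substituent and one bare end: C7-N4 joins the carbon carrying the furan ring to a bare nitrogen, and N8-N9 joins the nitrogen carrying the methyl group to a bare nitrogen. Cutting the ring at these two places gives two fragments. One holds N4 and N9, which depart as dinitrogen, and in that molecule N9-N4 is drawn as a triple bond. The other holds C7, N5 and N8, and it keeps the furan ring on C7 and the methyl group on N8. Its chain runs from the furan ring through C7, N5 and N8 to the methyl group. In this drawn product C7-N5 is a triple bond, N5 bears a formal positive charge and N8 a formal negative charge. N5-N8 joins those two charged atoms. The ethoxy group stands outside the bonds named here and appears in the product as it does in the reactant. The calculation traces a path from the saddle point down to both ends, and along that path the progress of both breaking bonds can be read.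

Counted from the minimum at the reactant end of the path, the energies are electronic, at B3LYP-D3(BJ)/def2-SVP in the gas phase; how far a bond has come is measured by the share made of its change in Wiberg bond order from end to end of the path. 42.6 kcal/mol is the barrier, +20.2 kcal/mol the reaction energy. The saddle point in numbers: C7-N4 1.79 Å (bond order 0.55) and N8-N9 2.05 Å (bond order 0.39). 64%: so far, on the mean, the two breaking bonds have come at the saddle point; over 328 steps of the class, computed alike, the median is 68%, and the middle eight tenths run from 67% to 71%: this step lies under the lower end of that span. Of these steps the half with a reaction energy of +20.2 kcal/mol or under has its saddle points at a median of 68%, the other half at 68%: within a point of each other: in this class the two halves do not part; this step is of the less uphill half. Three classes, computed alike and ordered by their median reaction energies, each with that median and, behind it, the median of how far the bonds have come at its saddle points: a 1,3-dipolar cycloaddition of a nitrile ylide to a nitrile, 37 steps: -58.2 kcal/mol, 23%; a Wolff rearrangement, 106 steps: -23.2 kcal/mol, 40%; this step's class, 328 steps: +20.2 kcal/mol, 68%. A next step of this step's class has 3 points to allow for around the class's median: eight of ten or more of its steps keep within that. At the more reliable ωB97M-V/def2-TZVP the median reaction energy for the Wolff rearrangement would be about -33 kcal/mol in place of -23.2 kcal/mol.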